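What the forecaster could see were the two drawn reactants, the drawn product, the list of bonds that change, and the level and medium at which an answer was wanted. What it could not see was any number of the calculation. The reaction is `Cl[C:5](=[CH2:9])[CH:6]=[O:4].C1[CH:7]=[CH:2]1>>Cl[C:5]1=[CH:6][O:4][C@H:2]2C[C@H:7]2[CH2:9]1`, and partner A is `[CH2:9]=[C:5](Cl)[CH:6]=[O:4]`, which bears O4, C5, C6 and C9, and partner B is `[CH:2]1=[CH:7]C1`, which bears C2 and C7. Read off the drawings, partner A offers a chain of four atoms, C9, C5, C6 and O4, with a chlorine on C5. Partner B is a ring of three carbons with one double bond, C7-C2. In the product, C9-C7 is a new bond and O4-C2 is a new bond. C9-C5 drops to a single bond, C5-C6 rises to a double bond, C6-O4 drops to a single bond, and C7-C2 drops to a single bond. The three-membered ring survives, fused to a new ring of six atoms that contains the oxygen.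

The forecaster reasoned that C9 is the more electrophilic and more polarizable end of the four-atom chain. It reasoned that the double bond of the small ring is weakened and ready to give electrons, so that the carbon-carbon bond should be further along at the saddle point than the carbon-oxygen bond. The chlorine was thought to reinforce this unevenness. For the barrier, the forecaster argued that the small ring should need little reshaping to reach a bonding geometry, and that the two partners should suit each other electronically. The forecaster concluded that a strongly energy-releasing step with such a barrier should have an early transition state, with both new bonds expected to be still long.

In the calculation, the reacting atoms form a ring of six atoms at an endo transition state, which has a single imaginary frequency of 395i cm-1. The optimised saddle point has C9-C7 at 2.13 Å at the transition state. On this carbon-carbon distance, the forecast of 2.15 Å for C9-C7 came out 0.02 Å too long, which counts as a hit. The other contact appears with O4-C2 at 2.30 Å. The forecast of 2.45 Å for O4-C2 came out 0.15 Å too long, which counts as a hit. For reference, the finished bonds are C9-C7 at 1.52 Å at the product end of the path and O4-C2 at 1.40 Å.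

Lengths say where the atoms stand; bond orders say how much bonding is there. By convention, bond orders are Wiberg bond orders in the IAO basis and charges are IAO charges, at B3LYP-D3(BJ)/def2-SVP. At the saddle point, the bond order of C9-C7 at the transition state, 0.37, is larger than that of O4-C2, 0.20. Within the motion along the reaction coordinate, of the stretching of the two forming bonds in the imaginary mode, C9-C7 makes up 76%. As for charge passing between the molecules, partner A has taken up 0.14 e of charge at the transition state.

The energies need a convention as well: unless something else is named, an energy here is an electronic energy at ωB97M-V/def2-TZVP on geometries from B3LYP-D3(BJ)/def2-SVP in the gas phase, and a barrier is counted from the complex of the two partners. As for the cost of reshaping each molecule, the electronic distortion energy of partner A at B3LYP-D3(BJ)/def2-SVP in the gas phase, 9.9 kcal/mol, is larger than that of partner B, 7.6 kcal/mol. Between the reshaped molecules the calculation finds an electronic interaction energy of -12.9 kcal/mol between the two distorted partners at the transition state at B3LYP-D3(BJ)/def2-SVP in the gas phase. The step as a whole has a reaction energy of -53.5 kcal/mol in electronic energy between the minima at the two ends of the path at ωB97M-V/def2-TZVP//B3LYP-D3(BJ)/def2-SVP in the gas phase. The outcome for the climb depends on the functional: the barrier in electronic energy above the complex of the two partners in the gas phase, always with the saddle point and the minima on both sides as optimised at B3LYP-D3(BJ)/def2-SVP, comes to 9.6 kcal/mol at B3LYP-D3(BJ)/def2-SVP, 11.2 kcal/mol at B3LYP/6-31G(d), 14.1 kcal/mol at M06-2X/def2-TZVP, 8.3 kcal/mol at PBE0-D3(BJ)/def2-TZVP and 14.2 kcal/mol at ωB97M-V/def2-TZVP. The reference value for the climb is a barrier of 14.2 kcal/mol in electronic energy above the complex of the two partners at ωB97M-V/def2-TZVP//B3LYP-D3(BJ)/def2-SVP in the gas phase. Against that figure, the blind forecast of 13.0 kcal/mol for the barrier in electronic energy above the complex of the two partners at ωB97M-V/def2-TZVP//B3LYP-D3(BJ)/def2-SVP in the gas phase came out 1.2 kcal/mol too low, which counts as a hit.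

There remains the place of the saddle point on the path. Measured by bonding, the two forming bonds have made 28% of their change in bond order on average at the transition state. The blind forecast that the transition state would be early holds: the transition state is early.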